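The nitrile sulfide `[CH:2]#[N+:8][S-:1]` has a carbon end and a sulfur end. C2 bears one hydrogen and is triple-bonded to N8, which carries a formal positive charge, and S1 carries the formal negative charge. The alkene `c1coc([C:6]2=[CH:3]CCC2)c1` has its double bond between C3 and C6. C6 bears the furyl group and a ring carbon, while C3 bears one hydrogen and a ring carbon. The furyl group is attached through the carbon next to its oxygen. The carbon ring of this alkene has five members.

Two ends of the dipole can meet two alkene carbons, and that opens a fork. Path 2 is drawn as `[CH:2]#[N+:8][S-:1].c1coc([C:6]2=[CH:3]CCC2)c1>>c1coc([C@@:6]23CCC[C@@H:3]2[S:1][N:8]=[CH:2]3)c1`. On this path C2-C6 forms and S1-C3 forms. Path 1 is drawn as `[CH:2]#[N+:8][S-:1].c1coc([C:6]2=[CH:3]CCC2)c1>>c1coc([C@@:6]23CCC[C@@H:3]2[CH:2]=[N:8][S:1]3)c1`. On this path C2-C3 forms and S1-C6 forms. In each case C3-C6 drops to a single bond and C2-N8 drops from a triple to a double bond. Each drawn product holds a new five-membered ring with sulfur and nitrogen side by side. The two products differ in the place of sulfur: in path 2 it is bonded to the hydrogen-bearing ring carbon C3, in path 1 to the furyl-bearing C6.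

From these structures the forecaster expected that path 1 would have the lower barrier. The forecaster reasoned that the compact carbon end should form its short bond at C3 at little cost, and that the long, soft sulfur bond should go to C6. Path 2 would bring the short carbon-carbon bond to C6, and it would stack the dipole against the furyl group. The forecaster thought that this stacking should push the transition state up. The forecaster argued that the furyl group would act as a strong donor, which should give C3 the large frontier orbital coefficient. It argued that C2 should carry the large coefficient of the dipole, and that large should pair with large on path 1.

Barriers are counted from the separated molecules; unless something else is named they are given in electronic energy, in the gas phase, at ωB97M-V/def2-TZVP//B3LYP-D3(BJ)/def2-SVP. The blind forecast that path 1 would have the lower barrier does not hold: the barrier in electronic energy above the separated molecules at ωB97M-V/def2-TZVP//B3LYP-D3(BJ)/def2-SVP in the gas phase on path 1, 9.0 kcal/mol, and that on path 2, 9.1 kcal/mol, are about the same.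

Now the two saddle points, one path at a time. The bond orders are of Wiberg's kind, in the IAO basis, at B3LYP-D3(BJ)/def2-SVP. The transition state is early in both paths. Take path 2, with C2 meeting C6 and S1 meeting C3. C2-C6 has made 29% of its change in bond order at the transition state of path 2, and S1-C3 has made 29% of its change in bond order. C2-C6 and S1-C3 are about equally far along at the transition state of path 2. Path 1 then pairs C2 with C3 and S1 with C6. C2-C3 has made 31% of its change in bond order at the transition state of path 1, and S1-C6 has made 16% of its change in bond order. At the transition state of path 1, S1-C6 is less advanced than C2-C3.

Set side by side, the mean share of their change in bond order that the two forming bonds have made at the transition state of path 1, 23%, is smaller than that at the transition state of path 2, 29%. As for the balance between the two new bonds, the synchronicity at the transition state of path 2, 0.99, is larger than that at the transition state of path 1, 0.67. The two products are the next question. The reaction energy in electronic energy between the separate, relaxed molecules of the two sides at ωB97M-V/def2-TZVP//B3LYP-D3(BJ)/def2-SVP in the gas phase on path 1, -50.7 kcal/mol, and that on path 2, -50.9 kcal/mol, are about the same.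

Back at the barriers themselves, the barrier in electronic energy above the separated molecules at ωB97M-V/def2-TZVP//B3LYP-D3(BJ)/def2-SVP in the gas phase of path 2 and that of path 1 lie 0.1 kcal/mol apart, which counts as about the same, and path 1 and path 2 lie too close to name a winner. One further comparison stands beside these: the barrier in electronic energy above the separated molecules at B3LYP-D3(BJ)/def2-SVP in the gas phase on path 2, 5.2 kcal/mol, is higher than that on path 1, 2.4 kcal/mol.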